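Look with me at the reactant, `C[C:2]1([C:8]#[N:5])CCC1`, and read off what sits on the reacting atoms. C2 is a ring carbon of a four-membered carbon ring. It carries a methyl group, two ring methylene neighbours and the cyano group, so it bears no hydrogen at all. The cyano group is attached through its carbon, C8, and C8 is triply bonded to N5, the free end of the group.

Now look at the product, `C[C:2]1([N+:5]#[C-:8])CCC1`. What has changed? The same two atoms are still triply bonded to each other, but the group has turned round: N5 is now the atom attached to C2, with a formal positive charge, and C8 is the free end, with a formal negative charge. The methyl group and the four-membered ring are drawn as they were. So two bonds change in this single step: C2-C8 breaks and C2-N5 forms. Which atoms take part at the saddle point? Only C2, C8 and N5, and there they form a ring of three atoms.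

The saddle point and the minima on both sides of it were optimised at B3LYP-D3(BJ)/def2-SVP, and every other level you will meet is a single point on those geometries. That leaves you with questions. How high is the climb for turning the group round on C2? How does that number move when the level is changed? What does the dispersion term do to it?

You need a convention for the energies, and here it is: barriers are counted from the minimum at the reactant end of the path; unless something else is named they are given in electronic energy, in the gas phase, at B3LYP-D3(BJ)/def2-SVP.

Take the barriers, one level after another. The calculation gives this result for the climb: the barrier in electronic energy above the minimum at the reactant end of the path in the gas phase, always with the saddle point and the minima on both sides as optimised at B3LYP-D3(BJ)/def2-SVP, comes to 62.0 kcal/mol at B3LYP-D3(BJ)/def2-SVP, 62.6 kcal/mol at B3LYP/def2-SVP, 57.7 kcal/mol at M06-2X/def2-TZVP and 56.8 kcal/mol at ωB97M-V/def2-TZVP.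

What about the two ends of the path? At the geometry's own level the calculation gives a reaction energy in electronic energy between the minima at the two ends of the path at B3LYP-D3(BJ)/def2-SVP in the gas phase that comes to 17.3 kcal/mol. With the dispersion term left out it gives a reaction energy in electronic energy between the minima at the two ends of the path at B3LYP/def2-SVP//B3LYP-D3(BJ)/def2-SVP in the gas phase that comes to 17.5 kcal/mol. Next you find a reaction energy in electronic energy between the minima at the two ends of the path at M06-2X/def2-TZVP//B3LYP-D3(BJ)/def2-SVP in the gas phase that comes to 17.5 kcal/mol. The remaining level yields a reaction energy in electronic energy between the minima at the two ends of the path at ωB97M-V/def2-TZVP//B3LYP-D3(BJ)/def2-SVP in the gas phase that comes to 17.7 kcal/mol.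

Now the shifts against the geometry's own level, in the same order. As for the dispersion term, at B3LYP-D3(BJ)/def2-SVP, in electronic energy, the D3(BJ) dispersion term moves the barrier, counted from the minimum at the reactant end of the path, by 0.6 kcal/mol, which counts as about the same. For the next level, going from B3LYP-D3(BJ)/def2-SVP to M06-2X/def2-TZVP//B3LYP-D3(BJ)/def2-SVP, in electronic energy in the gas phase, lowers the barrier, counted from the minimum at the reactant end of the path, by 4.3 kcal/mol. For the remaining one, going from B3LYP-D3(BJ)/def2-SVP to ωB97M-V/def2-TZVP//B3LYP-D3(BJ)/def2-SVP, in electronic energy in the gas phase, lowers the barrier, counted from the minimum at the reactant end of the path, by 5.2 kcal/mol.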